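Two bonds have to be made in `C[C:4](C#N)=[N+:2]=[N-:1].C/[CH:8]=[N:6]/C>>C[C@@:4]1(C#N)[N:2]=[N:1][N:6](C)[C@@H:8]1C`: C4-C8 and N1-N6. C4-N2 drops to a single bond, and C8-N6 drops to a single bond. C4 carries a methyl group and the cyano group, C8 carries a methyl group and a hydrogen, and N6 carries a methyl group. The new ring of the product runs through C4, N2, N1, N6 and C8, five atoms as drawn. As drawn, from left to right, this step is a 1,3-dipolar cycloaddition of a diazo compound to an imine.

What has to be known before anyone quotes a barrier for this step? How high does the saddle point stand? Above what does it stand: the two molecules far apart, or the two in contact? Does the height stay put when the method of calculation changes?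

A height needs its terms fixed first. Throughout, the level is ωB97M-V/def2-TZVP//B3LYP-D3(BJ)/def2-SVP in the gas phase, the energies are given in electronic energy and a barrier is counted from the separated molecules, unless something else is named. The saddle point then comes with a barrier of 22.3 kcal/mol above the separated molecules, in electronic energy at ωB97M-V/def2-TZVP//B3LYP-D3(BJ)/def2-SVP in the gas phase.

That answers for one zero alone. The two partners also form a complex, a minimum at the reactant end of the path, and a sceptic wants the count from there as well. The same saddle point carries a barrier of 27.5 kcal/mol above the complex of the two partners, in electronic energy at ωB97M-V/def2-TZVP//B3LYP-D3(BJ)/def2-SVP in the gas phase. How far apart do the two zeros lie with the method that optimised the structures? Counted from the complex of the two partners the barrier in electronic energy at B3LYP-D3(BJ)/def2-SVP in the gas phase is 6.8 kcal/mol higher than counted from the separated molecules. The depth of the complex is no sharp number here: in a double-zeta basis close partners borrow each other's basis functions, and that lowers both the complex and the transition state by a few kcal/mol against the separated molecules.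

A sceptic also asks what the method alone contributes, with the structures held fixed. One set of structures, the saddle point and the minima on both sides as optimised at B3LYP-D3(BJ)/def2-SVP, gives a barrier in electronic energy above the separated molecules in the gas phase of 19.6 kcal/mol at B3LYP-D3(BJ)/def2-SVP, 19.0 kcal/mol at PBE0-D3(BJ)/def2-SVP, 22.6 kcal/mol at ωB97X-D/6-311+G(d,p) and 22.3 kcal/mol at ωB97M-V/def2-TZVP. Each comparison can also be put against the method that made the geometries. For the first alternative, in electronic energy in the gas phase, the change from B3LYP-D3(BJ)/def2-SVP to PBE0-D3(BJ)/def2-SVP//B3LYP-D3(BJ)/def2-SVP moves the barrier, counted from the separated molecules, by 0.6 kcal/mol: the two values count as about the same. For the second, in electronic energy in the gas phase, the change from B3LYP-D3(BJ)/def2-SVP to ωB97X-D/6-311+G(d,p)//B3LYP-D3(BJ)/def2-SVP raises the barrier, counted from the separated molecules, by 3.0 kcal/mol.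

Where does the step lead once the ring has closed? The step has a -21.9 kcal/mol reaction energy between the minima at the two ends of the path, in electronic energy at ωB97M-V/def2-TZVP//B3LYP-D3(BJ)/def2-SVP in the gas phase. The same path shows a -16.0 kcal/mol reaction energy between the minima at the two ends of the path, in electronic energy at B3LYP-D3(BJ)/def2-SVP in the gas phase.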